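Bonds to make and to break, read from the structures: `CO[C:7](C)=[CH2:8].C[C:10](=[O:4])[O:6][OH:2]>>CO[C@@:7]1(C)[CH2:8][O:2]1.C[C:10]([OH:4])=[O:6]`. The step drawn here, read from left to right, is an epoxidation of an alkene by a peracid (the Prilezhaev reaction).

Three bonds have to form: C8-O2, C7-O2 and H2-O4. Two have to break: O2-H2 and O2-O6. The alkene has its double bond between C7 and C8. C7 is the substituted end: it carries a methyl group and a methoxy group, attached through the methoxy oxygen, and it has no hydrogen. C8 is a plain methylene end with two hydrogens and no other substituent. The peracid is peracetic acid. Its chain runs from a methyl group to C10, the carbonyl carbon, which is double-bonded to O4 and single-bonded to O6. O6 is joined to O2, and O2 carries H2. So the oxygen handed to the alkene is O2, the terminal oxygen of the peroxide link, the one bearing the hydrogen. Three further bonds change order in the same step. C8-C7 drops to a single bond. C10-O4 drops to a single bond. O6-C10 rises to a double bond. H2 leaves O2 and ends up on O4, the old carbonyl oxygen.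

New in the first product is a three-membered ring of C7, C8 and O2, an epoxide; C7 keeps its methyl and methoxy groups and is drawn as a stereocentre with one configuration, and C8 keeps its two hydrogens. The second product is acetic acid, with the former H2 on O4 and the carbonyl now at O6.

Geometries from B3LYP-D3(BJ)/def2-SVP; on them electronic energies in the gas phase, barriers from the separated molecules. This step's barrier is 11.6 kcal/mol at B3LYP/def2-SVP and 7.4 kcal/mol at B3LYP-D3(BJ)/def2-SVP: it moves by -4.2 kcal/mol. Its class, 149 steps computed alike, has a median of -4.3 kcal/mol for that change, with eight of ten from -5.4 kcal/mol to -3.5 kcal/mol: this step lies inside that span. For a next step of this class computed alike: add the class's median to the barrier at B3LYP/def2-SVP and allow for 1.1 kcal/mol: so near the sum came to the barrier at B3LYP-D3(BJ)/def2-SVP in eight of ten or more of these steps. For this step too the sum came within the allowance: 7.3 kcal/mol, 0.1 kcal/mol from its barrier at B3LYP-D3(BJ)/def2-SVP.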